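Which bonds have to be made and broken in `Br[C:8]([CH:4]=[CH2:6])=[CH2:3].c1coc(C[CH:2]=[O:9])n1>>Br[C:8]1=[CH:4][CH2:6][O:9][C@H:2](Cc2ncco2)[CH2:3]1`? Reading the labels, C3-C2 and C6-O9 are the two bonds that form. No bond breaks outright, yet others change their order: C2-O9 drops to a single bond, C3-C8 drops to a single bond and C4-C6 drops to a single bond, while C8-C4 rises to a double bond. The bromine stays on C8, and the five-membered ring stays on the methylene carbon bonded to C2. The drawn product holds a new ring of six atoms: C8, C4, C6, O9, C2 and C3. As drawn, from left to right, this step is a hetero-Diels-Alder reaction of a diene with a heterodienophile.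

What has to be known before any barrier is quoted? The structures, and the level that found them. The saddle point and the minima on both sides were optimised at B3LYP-D3(BJ)/def2-SVP in the gas phase, and at that saddle point the reacting atoms form a ring of six atoms in an exo shape. The two further levels, B3LYP-D3(BJ)/6-31G(d) and PBE0-D3(BJ)/def2-SVP, are single points on those structures. Three questions stay open. What does each single-point level do to the barrier? How high is the barrier at each level? And what is the reaction energy at each?

Energies are given in electronic energy at B3LYP-D3(BJ)/def2-SVP in the gas phase and a barrier is counted from the separated molecules, unless something else is named. Take the basis set first. With the functional kept, going from B3LYP-D3(BJ)/def2-SVP to B3LYP-D3(BJ)/6-31G(d)//B3LYP-D3(BJ)/def2-SVP, in electronic energy in the gas phase, lowers the barrier, counted from the separated molecules, by 1.5 kcal/mol. Now the other change: with the basis set kept, going from B3LYP-D3(BJ)/def2-SVP to PBE0-D3(BJ)/def2-SVP//B3LYP-D3(BJ)/def2-SVP, in electronic energy in the gas phase, lowers the barrier, counted from the separated molecules, by 1.7 kcal/mol. A shift still leaves the height itself to be asked for, and a careful reader wants that as well. With the saddle point and the minima on both sides kept as optimised at B3LYP-D3(BJ)/def2-SVP, the barrier in electronic energy above the separated molecules in the gas phase comes to 18.5 kcal/mol at B3LYP-D3(BJ)/def2-SVP, 17.0 kcal/mol at B3LYP-D3(BJ)/6-31G(d) and 16.8 kcal/mol at PBE0-D3(BJ)/def2-SVP.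

One question remains: what separates the relaxed molecules of the two sides? At the level of the optimised structures the calculation has a -30.5 kcal/mol reaction energy at B3LYP-D3(BJ)/def2-SVP in the gas phase, in electronic energy, between the separate, relaxed molecules of the two sides. The single point with the other basis set brings a -30.7 kcal/mol reaction energy at B3LYP-D3(BJ)/6-31G(d)//B3LYP-D3(BJ)/def2-SVP in the gas phase, in electronic energy, between the separate, relaxed molecules of the two sides. The single point with the other functional brings a -39.0 kcal/mol reaction energy at PBE0-D3(BJ)/def2-SVP//B3LYP-D3(BJ)/def2-SVP in the gas phase, in electronic energy, between the separate, relaxed molecules of the two sides.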